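Two reactions for my notes, the ethyl member `CC[C:10]1=[C:5](Cl)[C:1](=[O:6])[C:3](=[O:7])[O:4]1>>CC[C:10]([C:5](Cl)=[C:1]=[O:6])=[O:4].[C-:3]#[O+:7]` and the 4-acetylphenyl member `CC(=O)c1ccc([C:10]2=[C:5](Cl)[C:1](=[O:6])[C:3](=[O:7])[O:4]2)cc1>>CC(=O)c1ccc([C:10]([C:5](Cl)=[C:1]=[O:6])=[O:4])cc1.[C-:3]#[O+:7]`.

As drawn, from left to right, either reaction is a loss of carbon monoxide from a furan-2,3-dione to an alpha-oxoketene.

One thing differs between the two structures: the group on C10, which is an ethyl group in the ethyl member and a 4-acetylphenyl group in the 4-acetylphenyl member. In that second group, the acetyl group stands para to the ring carbon bonded to C10. The rest of the reactant is the same in both members. It is a five-membered ring running C10, C5, C1, C3, O4 and back to C10, with a double bond between C10 and C5. C5 carries the chlorine, C1 is a carbonyl carbon with O6, and C3 is a carbonyl carbon with O7.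

Two bonds break in both reactions: O4-C3 and C3-C1. As drawn, no new bond forms. C3 leaves with O7 as carbon monoxide, and the ring is open. Along the remaining chain, O4-C10 rises to a double bond, C5-C10 drops to a single bond, and C1-C5 rises to a double bond; in the carbon monoxide, C3-O7 rises to a triple bond.

The varied group is on neither broken bond. Its atom, C10, is bonded to O4, one end of O4-C3, and C10 is also an end of O4-C10 and C5-C10. The bond from C10 to the group is drawn alike on both sides.

The products are carbon monoxide and the open-chain alpha-oxoketene. In that ketene, C10 is a ketone carbon holding O4 and the varied group, and it is joined to C5, which carries the chlorine and is the ketene carbon bonded to C1, which holds O6.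

For either member a barrier is the height above the reactant at its lowest located minimum; the numbers compared are electronic energies in the gas phase; both levels are asked on one set of geometries, optimised at B3LYP-D3(BJ)/def2-SVP; a gap is called only where it is larger than 1.0 kcal/mol.

The ethyl member's barrier stands at 30.9 kcal/mol and the 4-acetylphenyl member's at 35.0 kcal/mol at B3LYP-D3(BJ)/def2-SVP; the ethyl member's is the lower by 4.1 kcal/mol.

At B3LYP-D3(BJ)/def2-TZVP, the ethyl member has a barrier of 28.0 kcal/mol and the 4-acetylphenyl member one of 31.3 kcal/mol: the two lie 3.3 kcal/mol apart, and the ethyl member has the lower barrier.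

The ethyl member's barrier moves by -2.9 kcal/mol from B3LYP-D3(BJ)/def2-SVP to B3LYP-D3(BJ)/def2-TZVP, the 4-acetylphenyl member's by -3.7 kcal/mol; the gap, the 4-acetylphenyl member's barrier less the ethyl member's, goes from +4.1 kcal/mol to +3.3 kcal/mol: a move of 0.8 kcal/mol.

Over 345 counted pairs, made of 238 reactions of this class, a gap moves by 0.2 kcal/mol in the median where a barrier moves by 3.4 kcal/mol (sizes alone), and by 0.7 kcal/mol or less in eight pairs of ten; counted over the 196 pairs whose gap is called at B3LYP-D3(BJ)/def2-SVP: the same order at B3LYP-D3(BJ)/def2-TZVP in 179, the other order in none, too close to call in 17; this pair is one of those counted.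

When a further pair of the class is taken up, take the gap at B3LYP-D3(BJ)/def2-SVP as the estimate of the gap at B3LYP-D3(BJ)/def2-TZVP, usually to within 0.7 kcal/mol; against a gap's 0.2 kcal/mol, a barrier's own median move is 3.4 kcal/mol: twice as much or more; how true either level is lies outside these numbers.

Here the gap moves by 0.8 kcal/mol and so lies beyond the 0.7 kcal/mol that eight of ten keep; the pair's order holds: the ethyl member has the lower barrier at B3LYP-D3(BJ)/def2-SVP and at B3LYP-D3(BJ)/def2-TZVP.

How often such an estimate holds was counted on some computed cases of the class; for further cases it may hold less often.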